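The forecaster saw the drawn structures, the list of bonds that change, the level of theory and the medium; it saw no energy, no length and no bond order. The starting material `[CH2:8]=[CH:4]/[CH:3]=[CH:6]/CCCC[CH:7]=[CH2:2]` is an open chain of ten carbon atoms. One end carries a conjugated diene that runs through C8, C4, C3 and C6. The other end carries an isolated alkene made of C7 and C2. Four methylene groups link C6 to C7. In the product `[CH:4]1=[CH:3][C@H:6]2CCCC[C@@H:7]2[CH2:2][CH2:8]1` two six-membered rings share the C6-C7 bond. Written with labels, the step is `C(CC[CH:7]=[CH2:2])C/[CH:6]=[CH:3]/[CH:4]=[CH2:8]>>C1CC[C@H:7]2[C@H:6](C1)[CH:3]=[CH:4][CH2:8][CH2:2]2`. Two bonds are new: C8-C2 forms between the two methylene ends, and C6-C7 forms between the two carbon atoms that hold the chain. In the drawn structures C8-C4, C3-C6 and C2-C7 each drop to a single bond, while C4-C3 rises to a double bond. The transition state asked about has the trans shape.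

The forecaster reasoned that a triene without any polar group should have a barrier close to that of a plain diene with a plain alkene. It expected the chain to help a little by holding the partners near each other, and it expected the folding of the chain to cost a little in return. On the lengths, the forecaster argued that the chain would keep C6 and C7 close, so that C6-C7 should be the tighter contact at the saddle point and C8-C2 the wider one. It expected the difference between the two to stay small, since it thought that no electronic bias would set the two ends apart. On the position of the saddle point, the forecaster reasoned that a reaction which trades two pi bonds for two sigma bonds should release much energy, so that the transition state should look like the open chain.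

The geometry comes before the energy. At the saddle point the calculation gives 2.25 Å for C8-C2 and 2.32 Å for C6-C7 at the transition state, and the structure has a single imaginary frequency of 494i cm-1. The guess that C6-C7 would be the tighter contact does not hold: C8-C2 is slightly shorter. For scale, the finished ring shows C8-C2 at 1.53 Å at the product end of the path and C6-C7 at 1.54 Å. A word on definitions is needed for what the electrons do: charges are IAO charges and bond orders are Wiberg bond orders in the IAO basis, at B3LYP-D3(BJ)/def2-SVP. The calculation gives C8-C2 with a bond order of 0.36 at the transition state and C6-C7 with a bond order of 0.31. Expressed as progress, the two forming bonds have made 34% of their change in bond order on average. On the relation of the two new bonds, C8-C2 and C6-C7 are about equally far along at the transition state. Along the whole course, the path has a single stage. The carbon atoms at the methylene ends can be followed by charge: the calculation gives a charge of -0.29 e on C8 at the reactant end of the path and a charge of -0.26 e on C8 at the transition state.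

The energies need a convention: barriers are counted from the minimum at the reactant end of the path; unless something else is named they are given in electronic energy with zero-point energy, in the gas phase, at ωB97X-D/def2-TZVP//B3LYP-D3(BJ)/def2-SVP. The calculation gives a barrier of 24.7 kcal/mol in electronic energy with zero-point energy above the minimum at the reactant end of the path at ωB97X-D/def2-TZVP//B3LYP-D3(BJ)/def2-SVP in the gas phase. For the step as a whole it gives a reaction energy of -42.3 kcal/mol in electronic energy with zero-point energy between the minima at the two ends of the path at ωB97X-D/def2-TZVP//B3LYP-D3(BJ)/def2-SVP in the gas phase.

The guesses can now be taken one at a time. On the bond between the methylene ends, the blind forecast of 2.30 Å for C8-C2 at the transition state came out 0.05 Å too long, which counts as a hit. On the bond between the chain-bearing carbon atoms, the forecast of 2.20 Å for C6-C7 came out 0.12 Å too short, which counts as a hit. On the place of the saddle point along the path, the blind forecast that the transition state would be early holds: the transition state is early. On the height of the climb, the blind forecast of 24.0 kcal/mol for the barrier in electronic energy with zero-point energy above the minimum at the reactant end of the path at ωB97X-D/def2-TZVP//B3LYP-D3(BJ)/def2-SVP in the gas phase came out 0.7 kcal/mol too low, which counts as a hit.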